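The bonds to be made and broken carry labels on their non-hydrogen atoms in the drawn reaction: `N#CC[C@@H:5]1[O:8][CH2:6]1>>N#CC[CH2:5][O+:8]=[CH-:6]`. Sorted by what happens to the bonds, this step stands with steps that start from one molecule, from two public data sets, recomputed at one level, in which likewise a carbon-hydrogen bond forms, a carbon-carbon bond breaks, a carbon-hydrogen bond breaks and a carbon-oxygen single bond becomes a double bond. Membership goes by the changing bonds and by which of them share an atom, not by what else the molecule bears; the largest member has 10 non-hydrogen atoms. C5-H6 has to form, while C6-H6 and C5-C6 have to break, and C6-O8 rises to a double bond. The reactant `N#CC[C@H:5]1[CH2:6][O:8]1` is an epoxide: C5, C6 and O8 make up a three-membered ring. C5 is a stereocentre and bears a hydrogen of its own beside the cyanomethyl group, a methylene unit joined to the cyano group. C6 bears two hydrogens, H6 and one unnamed hydrogen. O8 carries no substituent outside the ring. H6 is the atom that changes partner, from C6 to C5. The product `[CH-:6]=[O+:8][CH2:5]CC#N` is an open chain with no ring left. C5 is now a methylene carbon bearing the former H6 and its own hydrogen, and its stereocentre is gone. C6 is the end of the chain: it bears a single hydrogen and a formal negative charge, and it is doubly bonded to O8, which bears a formal positive charge. Reactant and product are isomers and neutral overall, the two formal charges of the product cancelling. Both barriers count from the minimum at the reactant end of the path, at B3LYP-D3(BJ)/def2-SVP in the gas phase, with geometries and harmonic frequencies of that level; in this class one molecule passes through the saddle point. No vibration is ever at rest; what all of them keep at absolute zero is the zero-point energy, and its change enters the barrier. With zero-point energy the barrier of this step reads 78.5 kcal/mol, in electronic energy 82.0 kcal/mol: they differ by the correction, -3.5 kcal/mol. 199 steps counted for the class: a median correction of -4.3 kcal/mol, four in five between -5.3 kcal/mol and -3.2 kcal/mol; this step's correction lies inside that range. With only the electronic barrier of a further step in hand: take off 4.3 kcal/mol, keep 1.1 kcal/mol as margin; at least four of five counted steps lay inside. Checked on this step itself: 77.7 kcal/mol from the rule, 78.5 kcal/mol from the calculation, a distance of 0.8 kcal/mol, inside the margin.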